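At the reactant end of the path, before any bond has started to change, there is one molecule, closed on itself. The step as drawn is `C[C@H:2]1[CH2:7][C:3](C(F)F)=[N:1]1>>C/[CH:2]=[N:1]/[C:3](C(F)F)=[CH2:7]`. The step drawn here, read from left to right, is a four-electron ring opening of a 1-azetine.

What is the reactant? It is a four-membered ring of three carbons and one nitrogen. Read around the ring, the atoms are C2, C7, C3 and N1, and N1 is joined back to C2. Of the four ring bonds, C3-N1 is drawn double, while C7-C2, C7-C3 and N1-C2 are drawn single.

What does each ring atom carry? C2 is a stereocentre as drawn, with a methyl group and one hydrogen. C7 is a methylene group, with its two hydrogens and no other substituent. C3 carries a difluoromethyl group, whose carbon holds two fluorines and one hydrogen. N1 carries no substituent at all. The methyl group thus stands on one end of C7-C2, and the difluoromethyl group stands on C3, the ring neighbour of the other end, C7.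

What is the product? It is again a single molecule, but the ring is gone. The drawing shows an open chain that runs from C2 to N1, on to C3 and out to C7, with a double bond, a single bond and a double bond in that order. The methyl group and the hydrogen are still on C2, which is no longer a stereocentre. The difluoromethyl group is still on C3, and C7 is now a methylene end bonded to C3 alone.

Which bonds change on the way? C7-C2 breaks. C7-C3 rises to a double bond. N1-C2 rises to a double bond. C3-N1 drops to a single bond. Each of the four ring bonds therefore changes, and no bond forms between atoms that are unbonded in the reactant. No hydrogen changes its atom, and each substituent stays on the atom that bears it in the reactant.

A bond's progress is the share made of its change in Wiberg bond order from end to end of the path; the energies, electronic, in the gas phase, at B3LYP-D3(BJ)/def2-SVP, count from the minimum at the reactant end of the path. 31.9 kcal/mol up to the saddle point, -8.7 kcal/mol from end to end of the path. The saddle point in numbers: C7-C2 2.12 Å (bond order 0.57).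

There the breaking bond has come 44% of its way; in its class, 284 steps computed alike, the median is 46% and eight of ten lie between 44% and 50%: this step lies at the lower edge of that span, within a point of its end. Cut in two at their median reaction energy, -6.2 kcal/mol, these steps part so: the more downhill half has its saddle points at a median of 45%, the other half at 47%: in this class the bonds have come less far at the saddle points of the more downhill steps; this step is of the more downhill half. Three classes computed alike, in the order of their median reaction energies, each with that median and with the median of how far the bonds have come at its saddle points: 165 steps of the kind a Curtius rearrangement: -47.7 kcal/mol, 35%; 68 steps of the kind a [2+2] cycloaddition of two ketenes to a cyclobutane-1,3-dione: -27.8 kcal/mol, 39%; this step's own class, 284 steps: -6.2 kcal/mol, 46%. On a next step of this step's class allow for 4 points to either side of the class's median: eight of ten or more of its steps lie within that; less far the more downhill that next step is. At the more reliable ωB97M-V/def2-TZVP the median reaction energy for the Curtius rearrangement would be about -56 kcal/mol in place of -47.7 kcal/mol.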